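`[Cl-:9].C[N+:8](C)(C)[CH2:3]c1ccc(C#N)cc1`

On the left-hand side the eye goes to C3. It is a methylene carbon with two neighbours apart from its hydrogens: one carbon of a benzene ring and the nitrogen N8. N8 carries three methyl groups besides C3, which gives it four carbon neighbours, and it bears a formal positive charge. The ring holds a cyano group at the para position relative to the methylene carbon. The other partner is a chloride anion, Cl9, bonded to nothing. The reaction as drawn is `[Cl-:9].C[N+:8](C)(C)[CH2:3]c1ccc(C#N)cc1>>N#Cc1ccc([CH2:3][Cl:9])cc1.C[N:8](C)C`.

As drawn, from left to right, this step is a bimolecular nucleophilic substitution at an onium salt by an anion.

Comparing the two sides gives the bonds that change: Cl9-C3 forms and C3-N8 breaks, in the same step. On the right-hand side C3 sits between Cl9 and the ring, and N8 is a neutral nitrogen with its three methyl groups. The ring and the cyano group keep their connections throughout. A cation and an anion on the left face two neutral molecules on the right. The path can now be followed from the reactant end to the product end, with C3 and its two contacts in view.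

The level here is B3LYP-D3(BJ)/ma-def2-SVP (with p functions on hydrogen) in a conductor-like polarizable continuum model of acetonitrile and the kind of energy electronic energy, save where another is named; a barrier is measured from the complex of the two partners; the geometries were optimised in that medium too. Bond orders are Wiberg bond orders in the IAO basis. Along the path the bonds change in one stage.

Attention goes to the two contacts at C3, namely Cl9-C3 and C3-N8. Once 24% of the stretch of the path in which the bonds change lies behind, the electronic energy at B3LYP-D3(BJ)/ma-def2-SVP (with p functions on hydrogen) in a conductor-like polarizable continuum model of acetonitrile has come to 21.5 kcal/mol above the complex of the two partners; Cl9-C3 measures 2.69 Å (bond order 0.11), C3-N8 measures 1.91 Å (0.65).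

Where on this stretch does the transition state lie? The transition state lies at 66% of the stretch of the path in which the bonds change. What do Cl9-C3 and C3-N8 measure at that saddle point? Once 66% of the stretch of the path in which the bonds change lies behind, the electronic energy at B3LYP-D3(BJ)/ma-def2-SVP (with p functions on hydrogen) in a conductor-like polarizable continuum model of acetonitrile has come to 32.5 kcal/mol above the complex of the two partners; Cl9-C3 measures 2.27 Å (bond order 0.50), C3-N8 measures 2.37 Å (0.23). How high does the saddle point stand? The calculation gives a barrier of 32.5 kcal/mol above the complex of the two partners, in electronic energy at B3LYP-D3(BJ)/ma-def2-SVP (with p functions on hydrogen) in a conductor-like polarizable continuum model of acetonitrile. Beside it stands a barrier of 36.1 kcal/mol above the complex of the two partners, in electronic energy at ωB97M-V/def2-TZVP//B3LYP-D3(BJ)/ma-def2-SVP (with p functions on hydrogen) in a conductor-like polarizable continuum model of acetonitrile. How far have the two bonds at C3 changed there on average? The two forming and breaking bonds have made 65% of their change in bond order at the transition state, on average: by that measure (under 40% early, over 60% late) it is late; where it lies on the way, in per cent of the stretch, is another measure.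

On the product side of the barrier, the bonds to read are again Cl9-C3 and C3-N8. Once 97% of the stretch of the path in which the bonds change lies behind, the electronic energy at B3LYP-D3(BJ)/ma-def2-SVP (with p functions on hydrogen) in a conductor-like polarizable continuum model of acetonitrile has come to 28.5 kcal/mol above the complex of the two partners; Cl9-C3 measures 1.94 Å (bond order 0.83), C3-N8 measures 2.67 Å (0.05). The point at 97% of that stretch is not the path's end: its energy stands 2.2 kcal/mol above the minimum at the product end of the path. The step as a whole has a 26.3 kcal/mol reaction energy between the minima at the two ends of the path, in electronic energy at B3LYP-D3(BJ)/ma-def2-SVP (with p functions on hydrogen) in a conductor-like polarizable continuum model of acetonitrile.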